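`O=C[C:2]([CH:6]=[CH2:5])=[CH2:4].c1ccc([CH:7]=[S:3])cc1`

Let us start with what stays put in both reactions. We write the same partner on the board each time, `c1ccc([CH:7]=[S:3])cc1`, with its carbon-sulfur double bond between C7 and S3. The diene keeps the same four carbons in a row: C4, C2, C6 and C5. Here is the formyl member as drawn: `O=C[C:2]([CH:6]=[CH2:5])=[CH2:4].c1ccc([CH:7]=[S:3])cc1>>O=C[C:2]1=[CH:6][CH2:5][S:3][C@H:7](c2ccccc2)[CH2:4]1`. And here is the methyl member: `C[C:2]([CH:6]=[CH2:5])=[CH2:4].c1ccc([CH:7]=[S:3])cc1>>C[C:2]1=[CH:6][CH2:5][S:3][C@H:7](c2ccccc2)[CH2:4]1`.

Reading across the arrow, we see the same events in both. Two bonds form, C4-C7 and C5-S3, and the product carries a ring of six atoms. C7-S3 drops to a single bond. C4-C2 and C6-C5 drop to single bonds as well, and C2-C6 rises to a double bond.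

Now the one change. The group on C2 is a formyl group in one reaction and a methyl group in the other. C2 takes part in neither new bond, but it is bonded directly to C4, one end of the new C4-C7 bond. The varied group therefore sits one atom away from a carbon that gains a bond, and at the other end of the diene from C5.

That leaves us with some open questions. How high is the barrier in each member? Does the change at C2 show up at C4-C7, the new bond nearest to it? What happens at C5-S3? And where does each reaction end?

We begin with the barriers. The level is ωB97M-V/def2-TZVP//B3LYP-D3(BJ)/def2-SVP in the gas phase, the energies are given in electronic energy and a barrier is counted from the separated molecules, unless something else is named. Going from the formyl member to the methyl member raises the barrier in electronic energy above the separated molecules at ωB97M-V/def2-TZVP//B3LYP-D3(BJ)/def2-SVP in the gas phase by 2.0 kcal/mol, from 6.8 kcal/mol to 8.8 kcal/mol.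

Let us now look at the two saddle points, one bond at a time. Bond orders are Wiberg bond orders in the IAO basis, at B3LYP-D3(BJ)/def2-SVP. We take C4-C7, the bond that starts on the neighbour of C2. In the optimised structures, the formyl member has C4-C7 measuring 2.28 Å at the transition state of the formyl member, and the methyl member has C4-C7 measuring 2.25 Å at the transition state of the methyl member.

What about C5-S3, and the progress of each new bond? The two members are about the same in the C5-S3 distance, the share of its change in bond order that C4-C7 has made and the share of its change in bond order that C5-S3 has made, all at the transition state.

Within each member, which of the two new bonds has come further? At the transition state of the formyl member, C5-S3 and C4-C7 are about equally far along, and C4-C7 and C5-S3 are about equally far along at the transition state of the methyl member.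

Where on the path do these saddle points sit? The transition state is early in both members.

Where does the step end? The reaction energy in electronic energy between the separate, relaxed molecules of the two sides at ωB97M-V/def2-TZVP//B3LYP-D3(BJ)/def2-SVP in the gas phase for the formyl member, -44.0 kcal/mol, is lower than that for the methyl member, -40.1 kcal/mol.

One more pair of barriers goes on the board. The barrier in electronic energy above the separated molecules at B3LYP-D3(BJ)/def2-SVP in the gas phase for the methyl member, 3.1 kcal/mol, is higher than that for the formyl member, 0.9 kcal/mol.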